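In `CC(C)(C)[C:2]#[N+:4][N-:5]C` a tert-butyl group sits on C2 and a methyl group on N5, with N4 between them carrying the formal positive charge and N5 the formal negative charge. In `C[CH:6]=[CH2:3]` a methyl group sits on C6, while C3 is a bare methylene end. The step as drawn is `CC(C)(C)[C:2]#[N+:4][N-:5]C.C[CH:6]=[CH2:3]>>CC(C)(C)[C:2]1=[N:4][N:5](C)[C@@H:6](C)[CH2:3]1`. As drawn, from left to right, this step is a 1,3-dipolar cycloaddition of a nitrile imine to an alkene. Two bonds form, C2-C3 and N5-C6, and they close a five-membered ring in which C2-N4 is drawn double and C3-C6 has dropped from double to single.

The forecaster reasoned that turning two pi bonds into two new single bonds should release energy, and that a nitrile imine should start high in energy. The forecaster thought the dipole reactive toward a simple alkene. It expected the methyl group on C6 to offer little electronic acceleration. It assumed that the tert-butyl group on C2 would add some cost at that carbon.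

The level is ωB97M-V/def2-TZVP//B3LYP-D3(BJ)/def2-SVP in the gas phase, the energies are given in electronic energy and a barrier is counted from the separated molecules, unless something else is named. The climb to the transition state comes out as a 5.4 kcal/mol barrier at ωB97M-V/def2-TZVP//B3LYP-D3(BJ)/def2-SVP in the gas phase, in electronic energy, above the separated molecules. The blind forecast of 13.0 kcal/mol for the barrier in electronic energy above the separated molecules at ωB97M-V/def2-TZVP//B3LYP-D3(BJ)/def2-SVP in the gas phase turned out 7.6 kcal/mol too high.

Zero-point energy is the vibrational energy that a molecule keeps even in its lowest vibrational state. With that term included, the computed value is a 6.5 kcal/mol barrier at ωB97M-V/def2-TZVP//B3LYP-D3(BJ)/def2-SVP in the gas phase, in electronic energy with zero-point energy, above the separated molecules. Enthalpy yields a 5.9 kcal/mol barrier at ωB97M-V/def2-TZVP//B3LYP-D3(BJ)/def2-SVP in the gas phase, in enthalpy, above the separated molecules. Free energy comes next, with a 19.4 kcal/mol barrier at ωB97M-V/def2-TZVP//B3LYP-D3(BJ)/def2-SVP in the gas phase, in free energy (harmonic, 1 atm), above the separated molecules. Seen as a shift, the barrier, counted from the separated molecules, rises by 14.0 kcal/mol when free energy (harmonic, 1 atm) takes the place of electronic energy at B3LYP-D3(BJ)/def2-SVP in the gas phase. With the low modes treated after Grimme, the calculation has a 19.4 kcal/mol barrier at ωB97M-V/def2-TZVP//B3LYP-D3(BJ)/def2-SVP in the gas phase, in free energy (low modes after Grimme, 1 atm), above the separated molecules. A change of standard state brings a 17.5 kcal/mol barrier at ωB97M-V/def2-TZVP//B3LYP-D3(BJ)/def2-SVP in the gas phase, in free energy (harmonic, 1 M), above the separated molecules. The same change, applied to the Grimme treatment, brings a 17.5 kcal/mol barrier at ωB97M-V/def2-TZVP//B3LYP-D3(BJ)/def2-SVP in the gas phase, in free energy (low modes after Grimme, 1 M), above the separated molecules.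

The path ends at a -67.3 kcal/mol reaction energy at ωB97M-V/def2-TZVP//B3LYP-D3(BJ)/def2-SVP in the gas phase, in electronic energy, between the minima at the two ends of the path. A second value is a -60.6 kcal/mol reaction energy at B3LYP-D3(BJ)/def2-SVP in the gas phase, in electronic energy, between the minima at the two ends of the path. The step also has a -71.9 kcal/mol reaction energy at ωB97M-V/def2-TZVP//B3LYP-D3(BJ)/def2-SVP in the gas phase, in electronic energy, between the separate, relaxed molecules of the two sides. The blind forecast of -50.0 kcal/mol for the reaction energy in electronic energy between the separate, relaxed molecules of the two sides at ωB97M-V/def2-TZVP//B3LYP-D3(BJ)/def2-SVP in the gas phase turned out 21.9 kcal/mol too high.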